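Both molecules are primary alcohols, `N#CCC[CH2:3][OH:8]` and `CNC(=O)[CH2:3][OH:8]`. In each, C3 carries the hydrogen H3 and the hydroxyl oxygen O8, which carries H8. The labelled step of the 2-cyanoethyl member is `N#CCC[CH2:3][OH:8]>>[H][H].N#CCC[CH:3]=[O:8]`. C3-H3 breaks, O8-H8 breaks, and the new bond H8-H3 forms, while the reacting atoms close a ring of four atoms at the transition state.

What is changed? Only the group on C3, an atom that gives up a bond. In the 2-cyanoethyl member C3 is joined to a methylene carbon, and the cyano group stands two methylenes away. In the methylcarbamoyl member the amide carbonyl carbon is bonded directly to C3.

What would one expect from this? The forecaster pictured H3 leaving with hydride-like character toward a proton-like H8. It reasoned that the distant cyano group would leave C3 much like the carbinol carbon of an ordinary alcohol. The forecaster thought that the adjacent amide carbonyl would pull electron density from C3 and make the departure of H3 harder. It also expected an internal contact of the hydroxyl with the amide in the reactant, which would have to be given up on the way. The 2-cyanoethyl member should therefore have the lower barrier.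

A word on conventions: unless something else is named, an energy here is an electronic energy at ωB97M-V/def2-TZVP on geometries from B3LYP-D3(BJ)/def2-SVP in the gas phase, and a barrier is counted from the minimum at the reactant end of the path. As to the order of the two, the blind forecast that the 2-cyanoethyl member would have the lower barrier holds: the barrier in electronic energy above the minimum at the reactant end of the path at ωB97M-V/def2-TZVP//B3LYP-D3(BJ)/def2-SVP in the gas phase for the 2-cyanoethyl member, 90.3 kcal/mol, is lower than that for the methylcarbamoyl member, 91.7 kcal/mol. The blind forecast of 4.0 kcal/mol for the gap by which the 2-cyanoethyl member would lie below the other, both barriers taken in electronic energy above the minimum at the reactant end of the path at ωB97M-V/def2-TZVP//B3LYP-D3(BJ)/def2-SVP in the gas phase, came out 2.6 kcal/mol too large. Going from one member to the other, the barrier in electronic energy above the minimum at the reactant end of the path at ωB97M-V/def2-TZVP//B3LYP-D3(BJ)/def2-SVP in the gas phase of the methylcarbamoyl member lies 1.4 kcal/mol above that of the 2-cyanoethyl member.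

How does each transition state look? The changed group stands on C3. The bond to ask about is C3-H3, and the optimised structures show that C3-H3 at the transition state of the methylcarbamoyl member, 1.43 Å, is shorter than that bond at the transition state of the 2-cyanoethyl member, 1.47 Å. For the oxygen side, O8-H8 at the transition state of the 2-cyanoethyl member, 1.39 Å, and that bond at the transition state of the methylcarbamoyl member, 1.42 Å, are about the same. For the new bond, H8-H3 at the transition state of the 2-cyanoethyl member, 1.01 Å, and H3-H8 at the transition state of the methylcarbamoyl member, 1.00 Å, are about the same.

How far have the bonds come? Here bond orders are Wiberg bond orders in the IAO basis, at B3LYP-D3(BJ)/def2-SVP. In the calculation, at the transition state of the 2-cyanoethyl member, H8-H3 is less advanced than C3-H3, and at the transition state of the 2-cyanoethyl member, H8-H3 is less advanced than O8-H8. Likewise, at the transition state of the methylcarbamoyl member, C3-H3 is further along than H3-H8, and O8-H8 is further along than H3-H8 at the transition state of the methylcarbamoyl member. Averaged over the bonds, the mean share of their change in bond order that the three forming and breaking bonds have made at the transition state of the 2-cyanoethyl member, 55%, and that at the transition state of the methylcarbamoyl member, 55%, are about the same. On evenness, the synchronicity at the transition state of the 2-cyanoethyl member, 0.74, and that at the transition state of the methylcarbamoyl member, 0.74, are about the same. Along the path, the transition state is central in both members.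

Where does the step end? At the product side, the reaction energy in electronic energy between the minima at the two ends of the path at ωB97M-V/def2-TZVP//B3LYP-D3(BJ)/def2-SVP in the gas phase for the 2-cyanoethyl member, 24.4 kcal/mol, is lower than that for the methylcarbamoyl member, 26.3 kcal/mol.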